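I look at the drawing: `C[C:2]#[N+:9][S-:4].CC/[CH:8]=[CH:3]/C=O>>CC[C@H:8]1[C:2](C)=[N:9][S:4][C@@H:3]1C=O`. A methyl group sits on C2. C2 is bonded to N9, and N9 is bonded to S4. An ethyl group sits on C8. An aldehyde group sits on C3. C8 and C3 share the double bond. Now I commit to the changes. C2-C8 forms. S4-C3 forms. C8-C3 drops to a single bond. C2-N9 is a triple bond on the left and a double bond on the right. The product is a five-membered ring.

As drawn, from left to right, this step is a 1,3-dipolar cycloaddition of a nitrile sulfide to an alkene.

What would one expect from these structures? The forecaster reasoned that the aldehyde group would lower the empty orbital of the alkene. It reasoned that the nitrile sulfide would act as the electron-rich partner. The forecaster thought this pairing would be well matched. The forecaster expected the ethyl group on C8 to cost a little. For the energy of the whole step, the forecaster reasoned that two pi bonds would be traded for two sigma bonds. It thought the nitrile sulfide fragile, so using one up should release extra energy. It expected the lost conjugation of the aldehyde to trim that gain.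

Now I need a convention: the level is ωB97M-V/def2-TZVP//B3LYP-D3(BJ)/def2-SVP in the gas phase and the energies are given in electronic energy, unless something else is named; a barrier is counted from the separated molecules. I start from the bare electronic energy. The calculation finds a barrier in electronic energy above the separated molecules at ωB97M-V/def2-TZVP//B3LYP-D3(BJ)/def2-SVP in the gas phase that comes to 7.9 kcal/mol. The blind forecast of 9.5 kcal/mol for the barrier in electronic energy above the separated molecules at ωB97M-V/def2-TZVP//B3LYP-D3(BJ)/def2-SVP in the gas phase lies 1.6 kcal/mol over the calculated value and counts as a hit.

I move on to zero-point energy. Here the step has a barrier in electronic energy with zero-point energy above the separated molecules at ωB97M-V/def2-TZVP//B3LYP-D3(BJ)/def2-SVP in the gas phase that comes to 9.1 kcal/mol.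

Next I want the heat that must go in at constant pressure to reach the saddle point. I write down a barrier in enthalpy above the separated molecules at ωB97M-V/def2-TZVP//B3LYP-D3(BJ)/def2-SVP in the gas phase that comes to 8.6 kcal/mol.

Now free energy, with the harmonic treatment. I get a barrier in free energy (harmonic, 1 atm) above the separated molecules at ωB97M-V/def2-TZVP//B3LYP-D3(BJ)/def2-SVP in the gas phase that comes to 20.5 kcal/mol. I change the treatment of the low modes. That gives a barrier in free energy (low modes after Grimme, 1 atm) above the separated molecules at ωB97M-V/def2-TZVP//B3LYP-D3(BJ)/def2-SVP in the gas phase that comes to 21.3 kcal/mol.

The standard state is the last switch. The harmonic treatment now gives a barrier in free energy (harmonic, 1 M) above the separated molecules at ωB97M-V/def2-TZVP//B3LYP-D3(BJ)/def2-SVP in the gas phase that comes to 18.6 kcal/mol. Grimme's low modes give a barrier in free energy (low modes after Grimme, 1 M) above the separated molecules at ωB97M-V/def2-TZVP//B3LYP-D3(BJ)/def2-SVP in the gas phase that comes to 19.4 kcal/mol.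

Every one of these counts starts from the separated molecules. From a second zero I find a barrier in electronic energy above the complex of the two partners at ωB97M-V/def2-TZVP//B3LYP-D3(BJ)/def2-SVP in the gas phase that comes to 13.9 kcal/mol. The free-energy count from the same zero shows a barrier in free energy (harmonic, 1 M) above the complex of the two partners at ωB97M-V/def2-TZVP//B3LYP-D3(BJ)/def2-SVP in the gas phase that comes to 16.5 kcal/mol. How far apart do the two zeros lie? Counted from the complex of the two partners the barrier in electronic energy at B3LYP-D3(BJ)/def2-SVP in the gas phase is 7.7 kcal/mol higher than counted from the separated molecules. Keep basis-set superposition in mind: with a double-zeta basis, partners that sit close use each other's basis functions, so the complex and the saddle point both come out a few kcal/mol too low relative to the separated molecules.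

Where does the step lead? I note a -41.3 kcal/mol reaction energy in electronic energy between the minima at the two ends of the path at ωB97M-V/def2-TZVP//B3LYP-D3(BJ)/def2-SVP in the gas phase. I add a -31.8 kcal/mol reaction energy in electronic energy between the minima at the two ends of the path at B3LYP-D3(BJ)/def2-SVP in the gas phase. I also have a -47.1 kcal/mol reaction energy in electronic energy between the separate, relaxed molecules of the two sides at ωB97M-V/def2-TZVP//B3LYP-D3(BJ)/def2-SVP in the gas phase. As for the reaction energy, the blind forecast of -43.0 kcal/mol for the reaction energy in electronic energy between the separate, relaxed molecules of the two sides at ωB97M-V/def2-TZVP//B3LYP-D3(BJ)/def2-SVP in the gas phase lies 4.1 kcal/mol over the calculated value.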